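`C[Si](C)(C)O[CH2:7][C:8][O:5]C`

Start with what sits around the two reacting carbons. C8 is the carbene carbon: it carries a methoxy group through O5, and its only other neighbour is C7. C7 carries a trimethylsilyloxy group through its oxygen, and it also carries two hydrogens, one of which is H7. Each of the two carbons therefore has an oxygen on it. The reaction as drawn is `C[Si](C)(C)O[CH2:7][C:8][O:5]C>>C[Si](C)(C)O/[CH:7]=[CH:8]\[O:5]C`. The step drawn here, read from left to right, is a 1,2-shift of hydrogen in a singlet carbene.

Reading across the arrow, H7-C7 breaks, H7-C8 forms, and C7-C8 rises to a double bond. The three methyl groups on silicon and the methyl on O5 appear unchanged on both sides of the arrow. O5 stays on C8, the silyloxy oxygen stays on C7, and the second hydrogen on C7 stays where it is. C8 has no hydrogen on the left of the arrow and one on the right. C8 is the atom that takes H7 in, and C7 is the atom that gives it up.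

For a synthetic chemist, the open matters are what it costs to move H7 across and where on the path the top lies. A word on the numbers: barriers are counted from the minimum at the reactant end of the path; unless something else is named they are given in electronic energy, in the gas phase, at B3LYP-D3(BJ)/def2-SVP. Also, by bond order is meant the Wiberg bond order in the IAO basis.

The two bonds to look at on the path are H7-C8 and H7-C7. At 24% of the stretch of the path in which the bonds change the electronic energy at B3LYP-D3(BJ)/def2-SVP in the gas phase is 8.9 kcal/mol above the minimum at the reactant end of the path, with H7-C8 at 1.61 Å (bond order 0.16), H7-C7 at 1.18 Å (0.74).

Now to the top of the path. Where does the transition state lie? The transition state comes at 48% of the stretch of the path in which the bonds change. How far have the bonds come there? Judged by how far the bond changes have come at the transition state, 44% on average (under 40% early, over 60% late), the transition state is central; the per cent of the stretch says where it lies on the way, which is another measure. And how high is the top? The move of H7 meets a 14.5 kcal/mol barrier in electronic energy above the minimum at the reactant end of the path at B3LYP-D3(BJ)/def2-SVP in the gas phase. Beside it stands a 15.4 kcal/mol barrier in electronic energy above the minimum at the reactant end of the path at ωB97M-V/def2-TZVP//B3LYP-D3(BJ)/def2-SVP in the gas phase. The path runs in one stage.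

Over the top, the atom to watch is still C8, with H7-C8 and H7-C7 as the bonds to read. At 90% of the stretch of the path in which the bonds change the electronic energy at B3LYP-D3(BJ)/def2-SVP in the gas phase is 10.1 kcal/mol below the minimum at the reactant end of the path, with H7-C8 at 1.15 Å (bond order 0.85), H7-C7 at 1.71 Å (0.08). At 90% of that stretch the path is not yet at its end: the energy there lies 40.0 kcal/mol above the minimum at the product end of the path. For the step as drawn, the calculation gives a reaction energy in electronic energy between the minima at the two ends of the path at B3LYP-D3(BJ)/def2-SVP in the gas phase that comes to -50.1 kcal/mol.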